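Question: which bonds between the labelled atoms have to be made and broken in `COC(=O)[C:3]1=[CH:8][C@@H:4]2C[C@H](c3nccs3)[C@H:9]1[O:2][C:5]2=O>>COC(=O)[C:3]1=[CH:9][C@@H](c2nccs2)C[CH:4]=[CH:8]1.O=[C:5]=[O:2]`, and how high is the barrier of this step? The step drawn here, read from left to right, is a retro-Diels-Alder loss of carbon dioxide from the bicyclic adduct of a 2-pyrone and an alkene.

Two bonds have to break, C4-C5 and C9-O2, and no bond forms between atoms that are apart in the reactant. In the reactant a six-membered carbocycle runs through C3, C8, C4, a methylene group, a methine carbon bearing a thiazolyl group, and C9. C4 and C9 are the bridgeheads, each with one hydrogen, and a lactone bridge spans them: C9 carries O2, O2 is joined to the carbonyl carbon C5, and C5 is joined to C4. C3 bears the methyl ester group and is doubly bonded to C8, which has one hydrogen. Carbon dioxide is made up of C5, O2 and the carbonyl oxygen, and in it O2-C5 rises to a double bond. In the carbocycle, C4-C8 rises to a double bond, C3-C9 rises to a double bond, and C8-C3 drops to a single bond. The ring now holds a conjugated diene: C4 and C9, its two ends, each bear one hydrogen, and C3, one of its inner carbons, bears the ester group.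

B3LYP-D3(BJ)/def2-SVP, gas phase, for energies, geometries and harmonic frequencies alike; in this class one molecule passes through the saddle point, and both barriers count from the reactant at its lowest located minimum. At absolute zero the vibrations still hold energy, the zero-point energy; its change up to the saddle point corrects the electronic barrier. -2.7 kcal/mol: that is the correction of this step, whose barrier is 34.1 kcal/mol in electronic energy and 31.4 kcal/mol with zero-point energy. 413 steps of the class are counted: their median correction is -2.6 kcal/mol, and four of five run from -2.7 kcal/mol to -2.4 kcal/mol; this step's correction lies at the lower end of that range. To estimate a further step of this class, take 2.6 kcal/mol off its electronic barrier and expect to be within 0.2 kcal/mol, as for at least four in five counted steps. Tried on this step: 34.1 kcal/mol with 2.6 kcal/mol taken off comes to 31.5 kcal/mol; the calculation gives 31.4 kcal/mol: 0.1 kcal/mol off, inside the margin.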